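The ring to look at is the one that the reacting atoms form at the saddle point of `C=C[N:6]=[N+:4]=[N-:7].CCC/[CH:3]=[CH:9]/C>>C=C[N:6]1[N:4]=[N:7][C@@H:3](CCC)[C@@H:9]1C`: five atoms, with N6, N4 and N7 from the azide chain and C3 and C9 from the alkene. The step drawn here, read from left to right, is a 1,3-dipolar cycloaddition of an azide to an alkene. What can be read from the drawing alone? N6 carries the vinyl group, C3 the propyl group and C9 the methyl group. Two bonds form, N6-C9 and N7-C3. C9-C3 drops to a single bond, and N6-N4 drops to a single bond.

The drawing carries no energy, and two questions stay open. How high is the saddle point above the two separated molecules, and how much energy does the whole step give up? A further question comes with them: what does each answer become when the level changes and the structures stay as they are?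

The saddle point and the minima on both sides were optimised at B3LYP-D3(BJ)/def2-SVP, and each other level here is a single point on those structures. To begin with, here the level is B3LYP-D3(BJ)/def2-SVP in the gas phase, energies are told in electronic energy and a barrier is measured from the separated molecules, save where something else is named. The calculation finds a barrier of 13.9 kcal/mol at B3LYP-D3(BJ)/def2-SVP in the gas phase, in electronic energy, above the separated molecules. Taken from reactants to product, the step has a -31.5 kcal/mol reaction energy at B3LYP-D3(BJ)/def2-SVP in the gas phase, in electronic energy, between the separate, relaxed molecules of the two sides.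

What does B3LYP/6-31G(d) make of the same step? This single point yields a barrier of 19.1 kcal/mol at B3LYP/6-31G(d)//B3LYP-D3(BJ)/def2-SVP in the gas phase, in electronic energy, above the separated molecules. For the whole step it returns a -26.3 kcal/mol reaction energy at B3LYP/6-31G(d)//B3LYP-D3(BJ)/def2-SVP in the gas phase, in electronic energy, between the separate, relaxed molecules of the two sides. Going from B3LYP-D3(BJ)/def2-SVP to B3LYP/6-31G(d)//B3LYP-D3(BJ)/def2-SVP, in electronic energy in the gas phase, raises the barrier, counted from the separated molecules, by 5.2 kcal/mol.

Keeping that basis set, what stands for the climb at B3LYP-D3(BJ)/6-31G(d)? The answer is a barrier of 12.6 kcal/mol at B3LYP-D3(BJ)/6-31G(d)//B3LYP-D3(BJ)/def2-SVP in the gas phase, in electronic energy, above the separated molecules. The step as a whole comes to a -33.0 kcal/mol reaction energy at B3LYP-D3(BJ)/6-31G(d)//B3LYP-D3(BJ)/def2-SVP in the gas phase, in electronic energy, between the separate, relaxed molecules of the two sides. Going from B3LYP-D3(BJ)/def2-SVP to B3LYP-D3(BJ)/6-31G(d)//B3LYP-D3(BJ)/def2-SVP, in electronic energy in the gas phase, lowers the barrier, counted from the separated molecules, by 1.3 kcal/mol.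

A separate question concerns the basis set: what does B3LYP-D3(BJ)/def2-TZVP return? Its single point has a barrier of 17.5 kcal/mol at B3LYP-D3(BJ)/def2-TZVP//B3LYP-D3(BJ)/def2-SVP in the gas phase, in electronic energy, above the separated molecules. From reactants to product it comes to a -25.4 kcal/mol reaction energy at B3LYP-D3(BJ)/def2-TZVP//B3LYP-D3(BJ)/def2-SVP in the gas phase, in electronic energy, between the separate, relaxed molecules of the two sides. Going from B3LYP-D3(BJ)/def2-SVP to B3LYP-D3(BJ)/def2-TZVP//B3LYP-D3(BJ)/def2-SVP, in electronic energy in the gas phase, raises the barrier, counted from the separated molecules, by 3.6 kcal/mol.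

On the basis set of the level before it, what does PBE0-D3(BJ)/def2-TZVP say of the saddle point? It yields a barrier of 17.0 kcal/mol at PBE0-D3(BJ)/def2-TZVP//B3LYP-D3(BJ)/def2-SVP in the gas phase, in electronic energy, above the separated molecules. The whole step stands at a -34.6 kcal/mol reaction energy at PBE0-D3(BJ)/def2-TZVP//B3LYP-D3(BJ)/def2-SVP in the gas phase, in electronic energy, between the separate, relaxed molecules of the two sides. Going from B3LYP-D3(BJ)/def2-SVP to PBE0-D3(BJ)/def2-TZVP//B3LYP-D3(BJ)/def2-SVP, in electronic energy in the gas phase, raises the barrier, counted from the separated molecules, by 3.1 kcal/mol.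

Last, on the basis set of the optimisation, what does ωB97X-D/def2-SVP return for the same pair of numbers? For the climb it returns a barrier of 18.4 kcal/mol at ωB97X-D/def2-SVP//B3LYP-D3(BJ)/def2-SVP in the gas phase, in electronic energy, above the separated molecules. For the step as a whole it has a -38.3 kcal/mol reaction energy at ωB97X-D/def2-SVP//B3LYP-D3(BJ)/def2-SVP in the gas phase, in electronic energy, between the separate, relaxed molecules of the two sides. Going from B3LYP-D3(BJ)/def2-SVP to ωB97X-D/def2-SVP//B3LYP-D3(BJ)/def2-SVP, in electronic energy in the gas phase, raises the barrier, counted from the separated molecules, by 4.5 kcal/mol.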